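What sits at the reacting atoms in `CO/[C:5](N)=[C:3](\[NH2:1])[CH:9](C)C>>CO[C:5](N)([C-:3]=[NH2+:1])[CH:9](C)C`? On the reactant side, C5 and C3 are the two ends of a carbon-carbon double bond. C5 bears a methoxy group and an amino group. C3 bears the amino group of N1 and an isopropyl group, joined through C9. C9 is the central carbon of that isopropyl group, with two methyl groups and one hydrogen on it.

By its class are meant the steps of two public data sets, computed anew, that share its pattern of bonds formed, broken and changed in order between the same elements.

How many molecules take part? One: this is a change within a single molecule, and no atom enters or leaves. The methoxy group, the amino group on C5 and the two methyl groups on C9 stay bonded as drawn, and N1 keeps its two hydrogens.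

Which sigma bonds change? C9-C5 forms, a new carbon-carbon bond. C9-C3 breaks. The isopropyl group therefore passes from C3 to the neighbouring carbon C5, with C9 as the atom that changes its partner.

What happens to the bonds between the remaining reacting atoms? In the same step, C3-C5 drops to a single bond and C3-N1 rises to a double bond.

What shape do the reacting atoms take at the saddle point? There C3, C5 and C9 form a ring of three atoms, and the changing bond C3-N1 lies outside that ring.

What is new in the product, `CO[C:5](N)([C-:3]=[NH2+:1])[CH:9](C)C`? C5 now bears four single bonds, to the methoxy oxygen, the amino nitrogen, C9 and C3. C3 bears a formal negative charge and has N1 as its one substituent. N1 bears a formal positive charge, and the molecule as a whole is neutral.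

Gas phase, electronic energies, barriers from the minimum at the reactant end of the path; the geometries come from B3LYP-D3(BJ)/def2-SVP. From M06-2X/def2-TZVP to ωB97M-V/def2-TZVP this step's barrier goes from 65.3 kcal/mol to 64.9 kcal/mol: by -0.4 kcal/mol. The class's own record, 116 steps computed alike: a median move of -0.3 kcal/mol, eight of ten from -1.1 kcal/mol to +0.6 kcal/mol: this step lies inside that span. A small median move, -0.3 kcal/mol: what counts on a next step of this class computed alike is the allowance, 0.9 kcal/mol around the barrier at M06-2X/def2-TZVP with the median added: it held in eight of ten or more of these steps. For this step the sum is 65.0 kcal/mol and the barrier at ωB97M-V/def2-TZVP 64.9 kcal/mol: 0.1 kcal/mol apart, within the allowance; without the median added the miss is 0.4 kcal/mol; this step is one of the 116 steps counted.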